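`COC(=O)C[N+:2](=[CH2:6])[O-:1].C1C[CH:8]=[CH:4]1`

The ring in which the bonds change holds five reacting atoms at the saddle point, O1, N2, C6, C4 and C8, and all five can be traced in the reaction as drawn: `COC(=O)C[N+:2](=[CH2:6])[O-:1].C1C[CH:8]=[CH:4]1>>COC(=O)C[N:2]1[CH2:6][C@@H:4]2CC[C@@H:8]2[O:1]1`. The step drawn here, read from left to right, is a 1,3-dipolar cycloaddition of a nitrone to an alkene. On the left, N2 carries a formal positive charge and O1, bonded to it, a formal negative charge. N2 is joined to C6 by a double bond and also bears a methylene group that leads to the ester group. The partner is a four-membered carbon ring with a double bond between C4 and C8. Two bonds form, C6-C4 and O1-C8. C6-N2 drops to a single bond, and C4-C8 drops to a single bond. In the product, C4 and C8 belong both to the four-membered carbon ring and to the new ring through O1 and N2. The transition state is endo: the rest of the alkene's ring, the ring that holds C4 and C8, points to the side of the dipole's middle atom, N2.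

The saddle point and the minima on both sides were optimised at B3LYP-D3(BJ)/def2-SVP in the gas phase, and each other level discussed here is a single point on those geometries. How high is the barrier at the geometry's own level? What does each other level give for the barrier and for the reaction energy, and how far does each barrier lie from the first one?

Energies are given in electronic energy at B3LYP-D3(BJ)/def2-SVP in the gas phase and a barrier is counted from the separated molecules, unless something else is named. For this step, the calculation gives a barrier of 7.3 kcal/mol above the separated molecules, in electronic energy at B3LYP-D3(BJ)/def2-SVP in the gas phase. Beside it stands a -43.8 kcal/mol reaction energy between the separate, relaxed molecules of the two sides, in electronic energy at B3LYP-D3(BJ)/def2-SVP in the gas phase.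

Single points at M06-2X/6-31G(d) come next. The barrier here is a barrier of 9.1 kcal/mol above the separated molecules, in electronic energy at M06-2X/6-31G(d)//B3LYP-D3(BJ)/def2-SVP in the gas phase, and the two sides of the step are separated by a -52.7 kcal/mol reaction energy between the separate, relaxed molecules of the two sides, in electronic energy at M06-2X/6-31G(d)//B3LYP-D3(BJ)/def2-SVP in the gas phase. Going from B3LYP-D3(BJ)/def2-SVP to M06-2X/6-31G(d)//B3LYP-D3(BJ)/def2-SVP, in electronic energy in the gas phase, raises the barrier, counted from the separated molecules, by 1.8 kcal/mol.

Two levels remain, and they share one basis set. Take ωB97X-D/def2-TZVP to begin with, where the computed value is a barrier of 14.0 kcal/mol above the separated molecules, in electronic energy at ωB97X-D/def2-TZVP//B3LYP-D3(BJ)/def2-SVP in the gas phase. The two sides of the step are separated by a -43.2 kcal/mol reaction energy between the separate, relaxed molecules of the two sides, in electronic energy at ωB97X-D/def2-TZVP//B3LYP-D3(BJ)/def2-SVP in the gas phase. Going from B3LYP-D3(BJ)/def2-SVP to ωB97X-D/def2-TZVP//B3LYP-D3(BJ)/def2-SVP, in electronic energy in the gas phase, raises the barrier, counted from the separated molecules, by 6.7 kcal/mol.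

The remaining single points, at ωB97M-V/def2-TZVP, yield a barrier of 13.0 kcal/mol above the separated molecules, in electronic energy at ωB97M-V/def2-TZVP//B3LYP-D3(BJ)/def2-SVP in the gas phase. Alongside this barrier stands a -46.4 kcal/mol reaction energy between the separate, relaxed molecules of the two sides, in electronic energy at ωB97M-V/def2-TZVP//B3LYP-D3(BJ)/def2-SVP in the gas phase. Going from B3LYP-D3(BJ)/def2-SVP to ωB97M-V/def2-TZVP//B3LYP-D3(BJ)/def2-SVP, in electronic energy in the gas phase, raises the barrier, counted from the separated molecules, by 5.7 kcal/mol.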